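Question: how can the cyclic `C=[N+]1CCC(=O)[N-]1` add to the terminal alkyne `C#CCOC`, and how do the two possible orientations compare at their transition states?

In `O=C1CC[N+:3](=[CH2:9])[N-:5]1` the five-membered ring holds N3 and N5 side by side. N3 bears the formal positive charge and a double bond to the methylene end, C9. N5 bears the formal negative charge and stands next to the ring's carbonyl carbon. Two ring methylene groups link that carbonyl carbon to N3. The two reacting ends, C9 and N5, are thus both attached to N3. In `COC[C:2]#[CH:1]` the triple bond joins C1, which carries a hydrogen, to C2, which carries the methoxymethyl group.

Either alkyne carbon can go to either reacting end, and this gives the fork. On the path named substituted carbon at carbon, drawn as `O=C1CC[N+:3](=[CH2:9])[N-:5]1.COC[C:2]#[CH:1]>>COC[C:2]1=[CH:1][N:5]2C(=O)CC[N:3]2[CH2:9]1`, C9-C2 forms and N5-C1 forms. On the path named substituted carbon at nitrogen, drawn as `O=C1CC[N+:3](=[CH2:9])[N-:5]1.COC[C:2]#[CH:1]>>COC[C:2]1=[CH:1][CH2:9][N:3]2CCC(=O)[N:5]21`, C9-C1 forms and N5-C2 forms. On both paths C9-N3 drops to a single bond, and the triple bond of the alkyne is drawn as a double bond in the product. The products `COC[C:2]1=[CH:1][N:5]2C(=O)CC[N:3]2[CH2:9]1` and `COC[C:2]1=[CH:1][CH2:9][N:3]2CCC(=O)[N:5]12` are each drawn with two five-membered rings that share the nitrogen-nitrogen bond. The methoxymethyl group stands on the ring carbon next to C9 in the one and on the ring carbon next to N5 in the other.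

The forecaster reasoned that C9 would be the electrophilic end and N5 the nucleophilic end. It thought that the alkyne would have its largest occupied-orbital amplitude on C1. The forecaster argued that C1 would be best matched to C9 and that C2 would then bond to N5. The forecaster expected that the substituted carbon at nitrogen path would have the lower barrier.

Energies are given in electronic energy at ωB97M-V/def2-TZVP//B3LYP-D3(BJ)/def2-SVP in the gas phase and a barrier is counted from the separated molecules, unless something else is named. The blind forecast that the substituted carbon at nitrogen path would have the lower barrier does not hold: the barrier in electronic energy above the separated molecules at ωB97M-V/def2-TZVP//B3LYP-D3(BJ)/def2-SVP in the gas phase on the substituted carbon at carbon path, 8.4 kcal/mol, and that on the substituted carbon at nitrogen path, 7.5 kcal/mol, are about the same.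

Set against each other, the barrier in electronic energy above the separated molecules at ωB97M-V/def2-TZVP//B3LYP-D3(BJ)/def2-SVP in the gas phase of the substituted carbon at nitrogen path and that of the substituted carbon at carbon path lie 0.9 kcal/mol apart, which counts as about the same. The substituted carbon at nitrogen path and the substituted carbon at carbon path lie too close to name a winner.

For the transition states themselves, charges are IAO charges and bond orders are Wiberg bond orders in the IAO basis, at B3LYP-D3(BJ)/def2-SVP. How far have the new bonds come at these two points? The transition state is early in both paths. On one side of the fork, C9-C2 stands at 32% of its change in bond order at the transition state of the substituted carbon at carbon path, and N5-C1 stands at 25% of its change in bond order. On the other side, C9-C1 stands at 35% of its change in bond order at the transition state of the substituted carbon at nitrogen path, and N5-C2 stands at 20% of its change in bond order.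

The charges at the same two points come next, beginning with the methylene end. The charge on C9 at the transition state of the substituted carbon at carbon path, -0.17 e, and that at the transition state of the substituted carbon at nitrogen path, -0.16 e, are about the same. The other reacting end carries -0.29 e on N5 at the transition state of the substituted carbon at carbon path and -0.31 e on N5 at the transition state of the substituted carbon at nitrogen path. On the alkyne side, the two carbons carry -0.11 e on C2 at the transition state of the substituted carbon at carbon path and -0.17 e on C1. The same two carbons carry 0.00 e on C2 at the transition state of the substituted carbon at nitrogen path and -0.27 e on C1.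

Now the two drawn products: the reaction energy in electronic energy between the separate, relaxed molecules of the two sides at ωB97M-V/def2-TZVP//B3LYP-D3(BJ)/def2-SVP in the gas phase on the substituted carbon at carbon path, -60.6 kcal/mol, and that on the substituted carbon at nitrogen path, -60.5 kcal/mol, are about the same. Finally, for the method that supplied the geometries, the barrier in electronic energy above the separated molecules at B3LYP-D3(BJ)/def2-SVP in the gas phase on the substituted carbon at carbon path, 3.7 kcal/mol, and that on the substituted carbon at nitrogen path, 2.7 kcal/mol, are about the same.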